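I start at the reactant end of the path, with every bond as drawn on the left: `C/[CH:3]=[N+:8](/C)[O-:9].c1ccc(C[C:5]#[CH:6])nc1>>C[C@H:3]1[N:8](C)[O:9][C:5](Cc2ccccn2)=[CH:6]1`. The step drawn here, read from left to right, is a 1,3-dipolar cycloaddition of a nitrone to an alkyne.

On the left stand two separate molecules. In the nitrone, C3 carries a methyl group and a hydrogen and is doubly bonded to N8. N8 carries the positive formal charge and a second methyl group, and O9, bonded to N8, carries the negative one. That gives a chain of three atoms, with C3 at one end, O9 at the other and N8 between them. In the alkyne, C6 is the terminal carbon with its hydrogen. C5, the other carbon of the triple bond, holds the methylene group that leads to the pyridine ring, and it joins that ring at the carbon next to the ring nitrogen.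

The molecule on the right holds a new ring of five atoms and no formal charges. Reading the labels across the arrow, two bonds form, C3-C6 and O9-C5. C3-N8 drops to a single bond, and C6-C5 drops to a double bond. C3 keeps its methyl group and hydrogen, N8 keeps its methyl group, C6 keeps its hydrogen, and C5 keeps the methylene arm with the pyridine ring.

Now to the path itself. What follows is electronic energy at B3LYP-D3(BJ)/def2-SVP in the gas phase, with each barrier counted from the complex of the two partners, wherever nothing else is named. By bond order is meant the Wiberg bond order in the IAO basis, by charge the IAO charge.

Take the pairs C3 with C6 and O9 with C5. Where do they stand near the start of the stretch? The point at 4% of the stretch of the path in which the bonds change has an electronic energy at B3LYP-D3(BJ)/def2-SVP in the gas phase of 8.9 kcal/mol above the complex of the two partners, with 2.59 Å for C3-C6 (bond order 0.07), 2.52 Å for O9-C5 (0.06).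

How high is the pass between the two sides? The calculation finds a 17.3 kcal/mol barrier above the complex of the two partners, in electronic energy at B3LYP-D3(BJ)/def2-SVP in the gas phase. A second calculation on the same geometry gives a 20.5 kcal/mol barrier above the complex of the two partners, in electronic energy at ωB97M-V/def2-TZVP//B3LYP-D3(BJ)/def2-SVP in the gas phase.

Where along the stretch does the transition state lie? The transition state comes at 37% of the stretch of the path in which the bonds change. And how does it rate on the scale of bond order? At the transition state the two forming bonds stand, on average, at 31% of their change in bond order; under 40% counts as early and over 60% as late, so it is early; the per cent of the stretch measures something else, the place on the way. The path has a single stage.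

Where do C3-C6 and O9-C5 stand once the stretch is complete? The point at 100% of the stretch of the path in which the bonds change has an electronic energy at B3LYP-D3(BJ)/def2-SVP in the gas phase of 33.5 kcal/mol below the complex of the two partners, with 1.55 Å for C3-C6 (bond order 0.97), 1.46 Å for O9-C5 (0.96). The point at 100% of that stretch is not the path's end: its energy stands 7.0 kcal/mol above the minimum at the product end of the path. The calculation gives a reaction energy that comes to -40.5 kcal/mol between the minima at the two ends of the path, in electronic energy at B3LYP-D3(BJ)/def2-SVP in the gas phase.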